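`C[C@H:8]1[CH:3]=[CH:4][CH2:7][N:1]=[N:9]1>>C/[CH:8]=[CH:3]/[CH:4]=[CH2:7].[N:1]#[N:9]`

`c1cc([C@H:8]2[CH:3]=[CH:4][CH2:7][N:1]=[N:9]2)co1>>c1cc(/[CH:8]=[CH:3]/[CH:4]=[CH2:7])co1.[N:9]#[N:1]`

Read from left to right, both reactions drawn here are of one class: each is a retro-Diels-Alder loss of dinitrogen from a 3,6-dihydropyridazine to a diene.

Common to both reactions is the six-membered ring of the reactant, made up of C8, C3, C4, C7, N1 and N9. N1 and N9 are joined by a double bond, as are C3 and C4; C7 is a methylene carbon, and C8 is a stereocentre bearing one hydrogen and the group that differs. Reading from reactant to products, C8-N9 and C7-N1 break, and the two nitrogen atoms leave the ring as one molecule. No bond forms between atoms that were apart in the reactant. The bonds already present change their drawn order: C8-C3 rises to a double bond, C4-C7 rises to a double bond, C3-C4 drops to a single bond, and N1-N9 rises to a triple bond. The one change between the members lies on C8, an atom that is itself an end of a breaking bond: the methyl member carries a methyl group there, and the 3-furyl member a furan ring, which contains one oxygen atom and is joined to C8 through a ring carbon with no bond to that oxygen. The products of each reaction are dinitrogen, from N1 and N9, and an open-chain diene running C8, C3, C4, C7, with the member's group on its C8 end and a methylene at its C7 end.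

The geometries come from the gas phase for both media; the numbers compared are electronic energies at B3LYP-D3(BJ)/def2-SVP; gaps of 1.0 kcal/mol or less are left uncalled; the two barriers have the same kind of zero: the reactant at its lowest located minimum. In the gas phase one finds a barrier of 8.4 kcal/mol for the methyl member and of 5.8 kcal/mol for the 3-furyl member; between the two lies a gap of 2.6 kcal/mol, the 3-furyl member being the lower. The methyl member's barrier stands at 9.4 kcal/mol and the 3-furyl member's at 6.3 kcal/mol in a conductor-like polarizable continuum model of toluene; the 3-furyl member's is the lower by 3.1 kcal/mol. The methyl member's barrier moves by +1.0 kcal/mol from the gas phase to the conductor-like model of toluene, the 3-furyl member's by +0.5 kcal/mol; taken as the 3-furyl member's barrier less the methyl member's, the gap is -2.6 kcal/mol in the gas phase and -3.1 kcal/mol in the conductor-like model of toluene, a move of 0.5 kcal/mol. Among 315 counted pairs that 253 reactions of the class form, a barrier's move has a median size of 1.1 kcal/mol, a gap's move one of 0.2 kcal/mol, and eight of ten gaps move by no more than 0.4 kcal/mol; of the 144 pairs whose gap is called in the gas phase, the order in the conductor-like model of toluene is the same in 127, the reverse in none and too close to call in 17; the class's count takes in this pair too. If a further pair of this class is in question, the gap in the conductor-like model of toluene is usually found within 0.4 kcal/mol of the gap in the gas phase; against a gap's 0.2 kcal/mol, a barrier's own median move is 1.1 kcal/mol: twice as much or more; none of these numbers says how accurate the continuum model is. This pair's gap moves by 0.5 kcal/mol, beyond the allowance of 0.4 kcal/mol; the pair's order holds: the 3-furyl member has the lower barrier in the gas phase and in the conductor-like model of toluene.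

How often such an estimate holds was counted on some computed cases of the class; for further cases it may hold less often.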